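The forecaster could see the two structures and the bonds that change, and it could see no number of the calculation. The reaction as drawn is `Cl[c:7]1o[cH:6][cH:9][cH:3]1.CC(=O)OC[CH:8]=[O:5]>>CC(=O)OC[C@@H:8]1[C@H:6]2O[C@:7](Cl)([CH:3]=[CH:9]2)[O:5]1`. The step drawn here, read from left to right, is a hetero-Diels-Alder reaction of a diene with a heterodienophile. Partner A is `Cl[c:7]1[cH:3][cH:9][cH:6]o1`, which bears C3, C6, C7 and C9, and partner B is `CC(=O)OC[CH:8]=[O:5]`, which bears O5 and C8.

Partner A is a five-membered ring of four carbons and one oxygen. C6 and C7 both stand next to the ring oxygen, chlorine sits on C7, and C3 and C9 complete the ring. Partner B carries an aldehyde group, with C8 double-bonded to O5 and an acetoxymethyl chain on C8. Two bonds form, C6-C8 and C7-O5. C8-O5 drops to a single bond, and so do C6-C9 and C3-C7, while C9-C3 gains double-bond character. In the product the former ring oxygen bridges C6 and C7.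

The forecaster reasoned that partner A would have to give up the stabilization of its ring before the new bonds were well formed, and it expected the barrier to carry that cost. The aldehyde of partner B should act as the acceptor toward partner A. The forecaster reasoned that attack of C6 on C8 would leave positive charge on C7 and negative charge on O5. The ring oxygen and the chlorine should stabilize the charge on C7 through their lone pairs. C6-C8 should therefore be well formed at the transition state, while C7-O5 would stay long and close only later. The forecaster concluded that the transition state would be central in overall progress despite this unevenness.

The height of the barrier is the first question for the calculation. Energies are given in electronic energy at ωB97M-V/def2-TZVP//B3LYP-D3(BJ)/def2-SVP in the gas phase and a barrier is counted from the separated molecules, unless something else is named. The cost of reaching the transition state divides into the distortion of each partner and the interaction between them: the 27.4 kcal/mol of electronic energy to distort partner A, the 22.5 kcal/mol of electronic energy to distort partner B and the electronic interaction energy of -31.3 kcal/mol between them add up to the barrier of 18.6 kcal/mol in electronic energy above the separated molecules at B3LYP-D3(BJ)/def2-SVP in the gas phase. The electronic distortion energy of partner B at B3LYP-D3(BJ)/def2-SVP in the gas phase, 22.5 kcal/mol, is smaller than that of partner A, 27.4 kcal/mol. On the geometries of that path, the calculation arrives at a barrier that comes to 21.0 kcal/mol in electronic energy above the separated molecules at ωB97M-V/def2-TZVP//B3LYP-D3(BJ)/def2-SVP in the gas phase. The blind forecast of 27.0 kcal/mol for the barrier in electronic energy above the separated molecules at ωB97M-V/def2-TZVP//B3LYP-D3(BJ)/def2-SVP in the gas phase turned out 6.0 kcal/mol too high. For the step as a whole the calculation has a reaction energy that comes to -3.4 kcal/mol in electronic energy between the separate, relaxed molecules of the two sides at ωB97M-V/def2-TZVP//B3LYP-D3(BJ)/def2-SVP in the gas phase. Along the way from the two molecules to the product, the path has a single stage.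

The geometry of the saddle point comes next. The optimised structure has C6-C8 measuring 1.85 Å at the transition state. The forecast of 2.05 Å for C6-C8 turned out 0.20 Å too long. The new carbon-oxygen bond appears as C7-O5 measuring 2.06 Å. The forecast of 2.45 Å for C7-O5 turned out 0.39 Å too long. The product has C6-C8 measuring 1.57 Å at the product end of the path and C7-O5 measuring 1.44 Å.

How far the electrons have moved is the remaining question. The charges are IAO charges and the bond orders are of Wiberg's kind, in the IAO basis, at B3LYP-D3(BJ)/def2-SVP. Between the two molecules, partner A has given up 0.31 e of charge at the transition state, and partner B has taken up 0.31 e of charge at the transition state. The saddle point shows C6-C8 with a bond order of 0.60 at the transition state and C7-O5 with a bond order of 0.32. C6-C8 is further along than C7-O5 at the transition state. Around the ring of partner A the computed structure has C9-C3 with a bond order of 1.61 at the transition state, C6-C9 with a bond order of 1.19 and C3-C7 with a bond order of 1.22. The aldehyde unit of partner B has C8-O5 with a bond order of 1.35. Measured against the two ends of the path, C6-C8 has made 64% of its change in bond order, and C7-O5 has made 35% of its change in bond order. The calculation assigns the step a synchronicity of 0.71 at the transition state. For the overall position of the saddle point, on average the two forming bonds stand at 49% of their change in bond order at the transition state. The blind forecast that the transition state would be central holds: the transition state is central.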